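`CC(=O)N(C)[CH:10]=[CH2:3].C[C:8](=[O:7])[O:6][OH:9]`

Five bonds have to be made or broken, C3-O9, C10-O9, H9-O7, O9-H9 and O9-O6, in the reaction as drawn: `CC(=O)N(C)[CH:10]=[CH2:3].C[C:8](=[O:7])[O:6][OH:9]>>CC(=O)N(C)[C@@H:10]1[CH2:3][O:9]1.C[C:8]([OH:7])=[O:6]`. The step drawn here, read from left to right, is an epoxidation of an alkene by a peracid (the Prilezhaev reaction).

The alkene partner, `[CH2:3]=[CH:10]N(C)C(C)=O`, is a tertiary amide whose nitrogen bears three groups: an acetyl group, a methyl group and a vinyl group. The vinyl group is the reacting part. C10 is the carbon joined to the nitrogen and bears one hydrogen, and C3 is the methylene end, bearing two hydrogens. The peracid, `C[C:8](=[O:7])[O:6][OH:9]`, carries a methyl group on its carbonyl carbon C8, which holds O7 by a double bond and O6 by a single bond. O6 is joined to O9, and O9 bears H9, so the reacting atoms of this molecule form the chain O7, C8, O6, O9, H9.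

O9 is the atom that receives both new carbon-oxygen bonds: C3-O9 forms, C10-O9 forms, and the C3-C10 double bond drops to a single bond. O9 gives up both of the bonds it holds in the peracid: O9-O6 breaks and O9-H9 breaks. H9 ends up on O7: H9-O7 forms, C8-O7 drops to a single bond, and O6-C8 rises to a double bond. The acetyl group and the methyl group on the nitrogen are drawn unchanged on both sides.

New in `CC(=O)N(C)[C@@H:10]1[CH2:3][O:9]1` is a three-membered ring of C3, C10 and O9; C10 keeps the amide nitrogen and its hydrogen and is drawn with one configuration, and C3 keeps its two hydrogens. The other product, `C[C:8](=[O:6])[OH:7]`, is acetic acid, with the former H9 on O7 and O6 as its carbonyl oxygen.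

Both barriers count from the separated molecules, at B3LYP-D3(BJ)/def2-SVP, with geometries and harmonic frequencies of that level, as ideal gases at 298.15 K and 1 atm each; in this class two molecules meet at the saddle point. From electronic to Gibbs free energy a barrier adds three changes: zero-point energy, thermal enthalpy, and entropy times minus the temperature. 7.8 kcal/mol in electronic energy, 19.6 kcal/mol in free energy: a correction of +11.8 kcal/mol. By itself the entropy term is +11.7 kcal/mol: two molecules that moved freely are one unit at the saddle point, and that motion is now vibration. 177 reactions counted for the class: a median correction of +10.8 kcal/mol, four in five between +10.2 kcal/mol and +11.8 kcal/mol; here it lies at the upper end of that range. What to try on a further reaction of the class: add 10.8 kcal/mol, allow a margin of 1.0 kcal/mol; at least four cases in five stayed inside that. Here: 7.8 kcal/mol plus 10.8 kcal/mol makes 18.6 kcal/mol, against 19.6 kcal/mol computed: 1.0 kcal/mol apart, inside the margin.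

How often such an estimate holds was counted on some computed cases of the class; for further cases it may hold less often.

B3LYP-D3(BJ)/def2-SVP puts this step's electronic barrier too low. On the same geometries ωB97M-V/def2-TZVP gives this step an electronic barrier of 20.6 kcal/mol, though it may overshoot there.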